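The bonds to be made and broken are those between the named atoms of `C[N:6]=[C:8]=Nc1ncco1.C[C:2](=[O:7])[OH:5]>>C[NH:6]/[C:8](=N/c1ncco1)[O:7][C:2](C)=[O:5]`. The step drawn here, read from left to right, is an addition of a carboxylic acid to a carbodiimide over a ring of six, giving the O-acylisourea. Two bonds form, N6-H5 and C8-O7, and one breaks, O5-H5. The carbodiimide supplies N6 and C8 from its chain of nitrogen, carbon and nitrogen. N6 bears a methyl group. The other neighbour of C8 is a nitrogen carrying a five-membered ring that holds one oxygen and one nitrogen, attached through the ring carbon lying between those two atoms. The acid is acetic acid, with a methyl group on C2, the carbonyl oxygen O7 and the hydroxyl oxygen O5, which bears H5. H5 passes from O5 to N6. O7 becomes the atom that links C2 to C8: O7-C2 drops to a single bond, and C2-O5 rises to a double bond. N6-C8 drops to a single bond. In the product, N6 carries the methyl group and the former H5, and C8 holds O7 and both nitrogens. The structures are the gas-phase ones throughout, and a solvent model is laid on them in single-point calculations; the level is B3LYP-D3(BJ)/def2-SVP throughout, and the kind of energy is electronic; barriers are heights above the separated molecules. The barrier of this step is 5.2 kcal/mol in the gas phase, 7.1 kcal/mol in a conductor-like polarizable continuum model of toluene: a change of +1.9 kcal/mol. Across the 53 steps counted in this class, this change of medium moves the barrier by +2.4 kcal/mol in the median; +1.8 kcal/mol to +2.6 kcal/mol covers eight of ten steps; this step is not one of the counted; it lies within that span. Turning to a further step of this class, to get the barrier in the conductor-like model of toluene, add 2.4 kcal/mol to the one in the gas phase, the margin being 0.6 kcal/mol (so far does the span reach from its median); the margin tells how well the one medium's barrier can stand in for the other's, nothing on the continuum model's accuracy. Taking this step as the case, 5.2 kcal/mol plus 2.4 kcal/mol is 7.6 kcal/mol; the barrier computed in the conductor-like model of toluene is 7.1 kcal/mol, and that leaves 0.5 kcal/mol, inside the margin; the barrier in the gas phase, left as it is, lies 1.9 kcal/mol from the value computed in the conductor-like model of toluene. With the geometries unchanged, a better level, ωB97M-V/def2-TZVP, gives this step a gas-phase barrier of 11.1 kcal/mol.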